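`CO[c:2]1o[cH:5][cH:4][cH:9]1.c1cc(C[CH:1]=[O:8])ccn1`

The ring of reacting atoms at the saddle point has six members, C2, C9, C4, C5, C1 and O8, and it belongs to this step: `CO[c:2]1o[cH:5][cH:4][cH:9]1.c1cc(C[CH:1]=[O:8])ccn1>>CO[C@@:2]12O[C@@H:5]([CH:4]=[CH:9]1)[C@@H:1](Cc1ccncc1)[O:8]2`. The step drawn here, read from left to right, is a hetero-Diels-Alder reaction of a diene with a heterodienophile. In the furan on the left, C2 carries the methoxy group and C5 a hydrogen, and both stand next to the ring oxygen; C9 and C4 lie between them on the other side of the ring. The second molecule is an aldehyde whose carbon C1 is joined through a methylene group to a pyridine ring. Two bonds form, C5-C1 and C2-O8. C1-O8 drops to a single bond, as do C5-C4 and C9-C2, and C4-C9 rises to a double bond. In the product, C2 holds three oxygen atoms: that of the methoxy group, the former furan oxygen and O8. The saddle point, of endo shape, and the minima on both sides were optimised at B3LYP-D3(BJ)/def2-SVP. How high does the barrier stand at that level, and what do other levels give on the same structures? What is the reaction energy at each? Unless the sentence names something else, read every energy as electronic energy at B3LYP-D3(BJ)/def2-SVP in the gas phase and every barrier as measured from the separated molecules. The level of the optimisation yields a barrier that comes to 10.4 kcal/mol in electronic energy above the separated molecules at B3LYP-D3(BJ)/def2-SVP in the gas phase. For the overall step the calculation finds a reaction energy of -3.2 kcal/mol in electronic energy between the separate, relaxed molecules of the two sides at B3LYP-D3(BJ)/def2-SVP in the gas phase. Now the same structures go to ωB97M-V/def2-TZVP as single points. These single points yield a barrier that comes to 12.8 kcal/mol in electronic energy above the separated molecules at ωB97M-V/def2-TZVP//B3LYP-D3(BJ)/def2-SVP in the gas phase. In electronic energy in the gas phase, the change from B3LYP-D3(BJ)/def2-SVP to ωB97M-V/def2-TZVP//B3LYP-D3(BJ)/def2-SVP raises the barrier, counted from the separated molecules, by 2.4 kcal/mol. The overall step comes out with a reaction energy of -7.5 kcal/mol in electronic energy between the separate, relaxed molecules of the two sides at ωB97M-V/def2-TZVP//B3LYP-D3(BJ)/def2-SVP in the gas phase. A further set of single points on these structures uses ωB97X-D/6-311+G(d,p). Its result for the saddle point is a barrier that comes to 13.4 kcal/mol in electronic energy above the separated molecules at ωB97X-D/6-311+G(d,p)//B3LYP-D3(BJ)/def2-SVP in the gas phase. In electronic energy in the gas phase, the change from B3LYP-D3(BJ)/def2-SVP to ωB97X-D/6-311+G(d,p)//B3LYP-D3(BJ)/def2-SVP raises the barrier, counted from the separated molecules, by 3.0 kcal/mol. For the overall step, the same single points yield a reaction energy of -4.8 kcal/mol in electronic energy between the separate, relaxed molecules of the two sides at ωB97X-D/6-311+G(d,p)//B3LYP-D3(BJ)/def2-SVP in the gas phase.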